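`CC(C)(C)[C:8]1=[CH:7]C[CH:4]=[CH:3]1.FC(F)[CH:1]=[O:2]`

What does putting a tert-butyl group in place of a methyl group on C8 do to the barrier of this ring closure and to its transition state? As drawn, the tert-butyl member is `CC(C)(C)[C:8]1=[CH:7]C[CH:4]=[CH:3]1.FC(F)[CH:1]=[O:2]>>CC(C)(C)[C:8]1=[CH:3][C@H:4]2C[C@@H:7]1[C@@H:1](C(F)F)[O:2]2`, and the methyl member is `C[C:8]1=[CH:7]C[CH:4]=[CH:3]1.FC(F)[CH:1]=[O:2]>>C[C:8]1=[CH:3][C@@H:4]2C[C@H:7]1[C@H:1](C(F)F)[O:2]2`. C1 carries the difluoromethyl group in both members. The group that varies sits on C8, which takes part in neither new bond. C8 is bonded directly to C7, the atom that takes the new bond to C1, and through C3 to C4, the atom that takes the new bond to O2. The changed group therefore stands next to a reacting atom. Two bonds form, C7-C1 and C4-O2. In the same step C1-O2 drops to a single bond, C8-C3 rises to a double bond, and C7-C8 and C3-C4 drop to single bonds.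

The forecaster thought that a methyl group would be small and would act mostly through its electrons. It expected a tert-butyl group to donate about as much. It reasoned that the three methyl arms would sweep over the ring next to C7 and would hinder the approach of C1. It concluded that the methyl member would have the lower barrier. It also judged that the gap between the members would be a clear one.

Unless the sentence names something else, read every energy as electronic energy at ωB97M-V/def2-TZVP on geometries from B3LYP-D3(BJ)/def2-SVP in the gas phase and every barrier as measured from the separated molecules. On the ordering of the two members, the blind forecast that the methyl member would have the lower barrier holds: the barrier in electronic energy above the separated molecules at ωB97M-V/def2-TZVP//B3LYP-D3(BJ)/def2-SVP in the gas phase for the tert-butyl member, 13.2 kcal/mol, is higher than that for the methyl member, 11.2 kcal/mol. As for the size of the gap, the blind forecast of 2.0 kcal/mol for the gap by which the methyl member would lie below the other, both barriers taken in electronic energy above the separated molecules at ωB97M-V/def2-TZVP//B3LYP-D3(BJ)/def2-SVP in the gas phase, came out exactly right, which counts as a hit. Going from methyl to tert-butyl on C8, the barrier in electronic energy above the separated molecules at ωB97M-V/def2-TZVP//B3LYP-D3(BJ)/def2-SVP in the gas phase of the tert-butyl member lies 2.0 kcal/mol above that of the methyl member.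

Now to each member's transition state. Charges are IAO charges and bond orders are Wiberg bond orders in the IAO basis, at B3LYP-D3(BJ)/def2-SVP. The bond to ask about is C7-C1, beside the changed group, and then C4-O2, across the ring. Taking these two bonds in each member, at the transition state of the tert-butyl member, C7-C1 is further along than C4-O2, and at the transition state of the methyl member, C7-C1 is further along than C4-O2. Set side by side, the two members are about the same in the share of its change in bond order that C7-C1 has made, the share of its change in bond order that C4-O2 has made, the charge on C7, the charge on C4, the charge on C1 and the charge on O2, all at the transition state. Along the path, the transition state is central in both members. Where the step ends, the reaction energy in electronic energy between the separate, relaxed molecules of the two sides at ωB97M-V/def2-TZVP//B3LYP-D3(BJ)/def2-SVP in the gas phase for the methyl member, -20.4 kcal/mol, and that for the tert-butyl member, -19.6 kcal/mol, are about the same. For a second reading of the two barriers, the barrier in electronic energy above the separated molecules at B3LYP-D3(BJ)/def2-SVP in the gas phase for the methyl member, 6.5 kcal/mol, is lower than that for the tert-butyl member, 8.0 kcal/mol.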